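`CC[N+:6](=[CH2:9])[O-:4].N#CC[CH:8]=[CH2:1]>>CC[N:6]1[CH2:9][C@@H:8](CC#N)[CH2:1][O:4]1`

`C=CC[N+:6](=[CH2:9])[O-:4].N#CC[CH:8]=[CH2:1]>>C=CC[N:6]1[CH2:9][C@@H:8](CC#N)[CH2:1][O:4]1`

The two reactions drawn here belong to one class: read from left to right, each is a 1,3-dipolar cycloaddition of a nitrone to an alkene.

The alkene is the same in the ethyl member and the allyl member: a terminal alkene with a cyanomethyl group on C8 and an unsubstituted methylene end at C1. The nitrone core is shared as well, with a formally positive N6 doubly bonded to the methylene carbon C9 and singly bonded to the formally negative O4. In each reaction two bonds form, C9-C8 and O4-C1, and none breaks as drawn. C9-N6 drops to a single bond, and so does C8-C1. The two members differ in one group, the substituent on N6: an ethyl group in the ethyl member, an allyl group in the allyl member. N6 gains no bond and loses none as drawn, and it stands next to C9 and O4, each of which gains one. The carbon-carbon double bond of the allyl group reappears unchanged in the product of the allyl member. Each product is a neutral isoxazolidine, a saturated five-membered ring that runs N6, C9, C8, C1, O4. The cyanomethyl group stays on C8, and the ethyl or allyl group stays on N6.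

The numbers compared are barriers at B3LYP-D3(BJ)/def2-SVP in the gas phase; both kinds of energy rest on the geometries computed at B3LYP-D3(BJ)/def2-SVP, and the harmonic frequencies are computed there too; no lower barrier is named where the two lie within 1.0 kcal/mol; a barrier means, for both members, the height above the separated molecules; the zero-point-corrected energy is the electronic energy plus the zero-point energy of the harmonic vibrations. Each member's transition state is the exo one; the endo paths are not compared here.

The barriers in electronic energy are 8.3 kcal/mol for the ethyl member and 6.9 kcal/mol for the allyl member: the two lie 1.4 kcal/mol apart, and the allyl member has the lower barrier.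

In the zero-point-corrected energy, the ethyl member has a barrier of 9.9 kcal/mol and the allyl member one of 8.4 kcal/mol; the allyl member's is the lower by 1.5 kcal/mol.

Between electronic energy and the zero-point-corrected energy the two barriers move by +1.6 kcal/mol (the ethyl member) and +1.5 kcal/mol (the allyl member): the gap (the allyl member's barrier less the ethyl member's) goes from -1.4 kcal/mol to -1.5 kcal/mol and so moves by 0.1 kcal/mol.

With 161 pairs of 208 reactions of this class counted, by size, the median move is 1.6 kcal/mol for a barrier and 0.2 kcal/mol for a gap, and eight gaps of ten move by 0.4 kcal/mol or less; where the gap is called in electronic energy, in 97 pairs, the order holds in the zero-point-corrected energy in 88, turns in none and is too close to call in 9; the count holds this pair too.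

Should a further pair of this class come up, what the gap is in electronic energy serves as the estimate in the zero-point-corrected energy, and 0.4 kcal/mol is what eight of ten keep within; a single barrier is another matter: its median move, 1.6 kcal/mol, is at least twice the gap's, 0.2 kcal/mol; these numbers are on the change of the kind of energy alone, not on how true the harmonic treatment is.

This pair's own move of the gap, 0.1 kcal/mol, lies within the 0.4 kcal/mol of eight in ten; the pair's order holds: the allyl member has the lower barrier in electronic energy and in the zero-point-corrected energy.

How often such an estimate holds was counted on some computed cases of the class; for further cases it may hold less often.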